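Student: How high is the barrier when the propyl group of `CC=C=NCCC` ends up on carbon, and what does the transition state look like?

Tutor: Let me answer by way of a forecast made from the structures alone, and then set the calculation beside it. The forecaster thought at once that the propyl chain would not simply hop from nitrogen to carbon. It reasoned that the carbon skeleton of the migrating group would be scrambled in the same step. The drawn structures, `C[CH:1]=[C:3]=[N:8][CH2:5][CH2:4][CH3:6]>>C[C@@H:1]([C:3]#[N:8])[CH2:4][CH2:5][CH3:6]`, show what has to change. In the reactant C5 is bonded to N8, and C6 is the methyl group on C4. In the product C4 is bonded to C1, and C6 is bonded to C5. C5-N8 breaks and C6-C4 breaks, while C4-C1 forms and C6-C5 forms. The reacting atoms form a ring of six atoms at the transition state.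

The forecaster pictured the transition state as a pair of fragments. One fragment would be a cyano-like unit attached to C1. The other would be a bridged three-carbon unit with C6 partway between C4 and C5. The forecaster reasoned that such a cation-like fragment beside a cyanide-like partner should find poor support in the gas phase, so the barrier should be very high. The forecaster argued that the nitrile should be the better side in energy, which would pull the transition state toward the reactant side. It reasoned that so many bonds rearranging at once should offset that pull, so the transition state would be central. On the forming bonds, the forecaster expected C4-C1 to be long, like a contact between two ion-like fragments. It expected C6-C5 to be shorter, since the bridging carbon should sit about equally distant from C4 and C5.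

Now the calculation, geometry first. In the reactant it gives C6-C4 measuring 1.53 Å in the reactant as the data set optimised it and C5-N8 measuring 1.47 Å. The saddle point shows 1.99 Å for C6-C4 and 2.14 Å for C5-N8 and 2.06 Å for C6-C5 and 2.31 Å for C4-C1 at the transition state. The product has C6-C5 measuring 1.53 Å in the product as the data set optimised it and C4-C1 measuring 1.55 Å. The vibrational analysis of the saddle point gives a single imaginary frequency of 883i cm-1.

Lengths say where the atoms are; for how much bonding is there we need one definition: by bond order is meant the Wiberg bond order in the IAO basis, by charge the IAO charge, at B3LYP-D3(BJ)/def2-SVP on the data set's geometries. On the two breaking bonds: the bond order of C5-N8 at the transition state, 0.31, is smaller than that of C6-C4, 0.50. On the two forming bonds: the bond order of C4-C1 at the transition state, 0.30, is smaller than that of C6-C5, 0.43. The cumulated unit responds too, and the calculation gives C3-N8 with a bond order of 2.44 at the transition state and C1-C3 with a bond order of 1.40. For the bond to nitrogen and the new bond to C1: at the transition state, C5-N8 is further along than C4-C1. Over the whole set, on average the four forming and breaking bonds stand at 48% of their change in bond order at the transition state. The charges give -0.24 e on N8 in the reactant as the data set optimised it, against -0.35 e on N8 at the transition state.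

That brings us to your question about height. A word on conventions: energies are given in enthalpy at B97-D3/def2-mSVP in the gas phase, unless something else is named, and a barrier is counted from the reactant as the data set optimised it. Bond orders, charges and any energy named at B3LYP-D3(BJ)/def2-SVP are ours, on the geometries of the data set of Grambow, Pattanaik and Green; the energies at B97-D3/def2-mSVP are that set's own; it checked that the motion of the imaginary mode fits the bonds that change, and it reports no path followed down from the saddle point. The data set lists this step in the opposite direction: the side told here as the reactant is the one that it lists as the product, and the barrier told here is counted from the data set's own energies of the saddle point and of that side. The calculation gives a 75.2 kcal/mol barrier in enthalpy at B97-D3/def2-mSVP in the gas phase (above the reactant as the data set optimised it). Between the two sides it gives a reaction energy of -24.0 kcal/mol in enthalpy at B97-D3/def2-mSVP in the gas phase (between the two sides as the data set optimised them). For the way back it gives a reverse barrier of 99.2 kcal/mol in enthalpy at B97-D3/def2-mSVP in the gas phase (above the product as the data set optimised it).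

Now the verdicts, item by item. On the barrier: the blind forecast of 70.0 kcal/mol for the barrier in enthalpy at B97-D3/def2-mSVP in the gas phase (above the reactant as the data set optimised it) came out 5.2 kcal/mol too low. On the position of the transition state: the blind forecast that the transition state would be central holds: this is a central transition state. On the bond inside the three-carbon unit: the blind forecast of 2.05 Å for C6-C5 at the transition state came out 0.01 Å too short, which counts as a hit. On the bond between the two fragments: the forecast of 2.30 Å for C4-C1 came out 0.01 Å too short, which counts as a hit.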